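The bonds to be made and broken carry their labels in `CO[C:1]1=[N:8][C@H:7](OC(F)(F)F)[CH2:3]1>>CO[C:1](/[N:8]=[CH:7]/OC(F)(F)F)=[CH2:3]`: C3-C7, C3-C1, N8-C7 and C1-N8. The step drawn here, read from left to right, is a four-electron ring opening of a 1-azetine.

What is the starting molecule? It is a four-membered ring, and its atoms run C1, N8, C7, C3 around the ring, with C3-C1 closing it. The ring holds one double bond, between C1 and N8; the other three ring bonds are single.

What sits at each of these atoms? C1 carries a methoxy group. N8 carries no substituent and is bonded to the two ring atoms C1 and C7. C7 carries one hydrogen and a trifluoromethoxy group, and as drawn it is a stereocentre. C3 is a methylene carbon, bonded to C1 and to C7 and to its two hydrogens.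

Which bond is lost? C3-C7 breaks. It is the one connection between atoms that the product lacks, and the ring opens at that point. No pair of atoms that stands apart in the reactant is joined in the product.

What takes the place of the ring? C3-C1 rises to a double bond. N8-C7 rises to a double bond. C1-N8 drops to a single bond. The product, `[CH2:3]=[C:1](/[N:8]=[CH:7]/OC(F)(F)F)OC`, is an open chain with two double bonds linked through N8 and C1: C3 is now a terminal methylene carbon, and C7, with its hydrogen and its trifluoromethoxy group, is a stereocentre no more.

B3LYP-D3(BJ)/def2-SVP, gas phase, for energies, geometries and harmonic frequencies alike; in this class one molecule passes through the saddle point, and both barriers count from the reactant at its lowest located minimum. The energy that vibrations keep at absolute zero, the zero-point energy, differs between starting point and saddle point: that difference is added. The barrier goes from 29.2 kcal/mol in electronic energy to 27.5 kcal/mol with zero-point energy: by -1.7 kcal/mol. In the 329 reactions counted for this class the median correction is -1.8 kcal/mol, four in five from -2.1 kcal/mol to -1.5 kcal/mol. Among these reactions a correction of -1.8 kcal/mol brought the electronic barrier to the one with zero-point energy, within a margin of 0.3 kcal/mol, in at least four cases in five. 29.2 kcal/mol less 1.8 kcal/mol leaves 27.4 kcal/mol; computed: 27.5 kcal/mol; the gap, 0.1 kcal/mol, lies inside the margin.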